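`CC/[CH:1]=[NH+:6]\[CH-:7]C.C[CH2:2]C`

The ring of five atoms in which the bonds change at the saddle point is made up of C1, N6, C7, C2 and H2, and the reaction is drawn as `CC/[CH:1]=[NH+:6]\[CH-:7]C.C[CH2:2]C>>CC[CH2:1][NH:6][CH:7](C)[CH:2](C)C`. The bonds that change in this step: a carbon-carbon bond forms, a carbon-hydrogen bond forms, a carbon-hydrogen bond breaks and a carbon-nitrogen double bond becomes a single bond; the members of its class, steps that start from two molecules, drawn from a public data set and recomputed here, share this pattern. The sorting looks at the changing bonds and at which of them share an atom, at nothing beyond in the molecules; the members hold up to 10 non-hydrogen atoms.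

One molecule is `C[CH-:7]/[NH+:6]=[CH:1]\CC`, and its reacting atoms form the chain C1, N6, C7. C1 carries an ethyl group and one hydrogen, and a double bond joins it to N6. N6 carries one hydrogen and a formal positive charge. C7, joined to N6 by a single bond as drawn, carries a methyl group, one hydrogen and a formal negative charge, which leaves the molecule neutral overall. The other molecule is propane, `C[CH2:2]C`, and it reacts at its central carbon: C2 carries two methyl groups, one further hydrogen and H2.

C2-H2 breaks and C1-H2 forms, which puts H2 on C1. C7-C2 forms, which joins the central carbon of propane to the negatively charged carbon of the other molecule. C1-N6 drops to a single bond, and both formal charges are gone. In the product, `CC[CH2:1][NH:6][CH:7](C)[CH:2](C)C`, C1 is a methylene carbon between the ethyl group and N6, C7 bears an isopropyl group beside its methyl group and hydrogen, and N6 is a neutral amine nitrogen with its one hydrogen.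

The two barriers are taken from the separated molecules; one level serves throughout, B3LYP-D3(BJ)/def2-SVP, for geometries and harmonic frequencies too; free energies are for ideal gases at 1 atm each, 298.15 K; in this class two molecules meet at the saddle point. The Gibbs free energy of activation is the electronic barrier plus the changes in zero-point energy and thermal enthalpy, plus the entropy term, which is minus the temperature times the change in entropy. This step's barrier is 31.6 kcal/mol in electronic energy and 42.5 kcal/mol in free energy: a correction of +10.9 kcal/mol. The entropy term alone comes to +12.6 kcal/mol: at the saddle point two molecules move as one unit, and free motion has turned into vibration. 64 of this class's steps give a median correction of +9.7 kcal/mol; their middle four fifths span +8.0 kcal/mol to +11.4 kcal/mol; the step told here lies inside that range. The rule to carry over: electronic barrier plus 9.7 kcal/mol gives the barrier in free energy, within 1.7 kcal/mol for at least four in five counted steps. The rule's answer for this step is 41.3 kcal/mol, the calculated barrier 42.5 kcal/mol; they part by 1.2 kcal/mol: inside the margin.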